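We begin with the ring of atoms in which the bonds change, and for that we put the reaction on the board as drawn: `C[C:4]([O:9][C@@H:3](Oc1ccccc1)[CH:6]=[CH2:5])=[CH2:2]>>C[C:4](=[O:9])[CH2:2][CH2:5]/[CH:6]=[CH:3]/Oc1ccccc1`. Let us walk along the chain in the reactant. C2 is double-bonded to C4, and C4 carries a methyl group. C4 is bonded to O9, O9 to C3, C3 to C6, and C6 is double-bonded to C5. C3 also bears the phenoxy group. Setting the two sides against each other, we see that C2-C5 forms and O9-C3 breaks. In the same step, C4-O9 rises to a double bond and C3-C6 rises to a double bond, while C2-C4 drops to a single bond and C6-C5 drops to a single bond. At the saddle point the reacting atoms form a ring of six atoms, and its shape is a boat.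

As drawn, from left to right, this step is a Claisen-type [3,3]-sigmatropic rearrangement of an allyl vinyl or allyl aryl ether, sulfide or amine.

The saddle point and the minima on both sides are optimised at B3LYP-D3(BJ)/def2-SVP in the gas phase, and every other level we write on the board is a single point on those geometries. So we have some questions to put. How high is the barrier at the level of the geometries, and what is the energy of the whole step? What does each other level give for these two quantities? How far does each barrier lie from the reference?

What follows is electronic energy at B3LYP-D3(BJ)/def2-SVP in the gas phase, with each barrier counted from the reactant at its lowest located minimum, wherever nothing else is named. For the saddle point, the calculation gives a 24.8 kcal/mol barrier above the reactant at its lowest located minimum, in electronic energy at B3LYP-D3(BJ)/def2-SVP in the gas phase. The step as a whole comes to a reaction energy of -19.9 kcal/mol between the reactant and the product, each at its lowest located minimum, in electronic energy at B3LYP-D3(BJ)/def2-SVP in the gas phase.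

Now we take away the dispersion term and keep the basis set. With that change, the calculation has a 26.0 kcal/mol barrier above the reactant at its lowest located minimum, in electronic energy at B3LYP/def2-SVP//B3LYP-D3(BJ)/def2-SVP in the gas phase. For the whole step we write down a reaction energy of -21.1 kcal/mol between the reactant and the product, each at its lowest located minimum, in electronic energy at B3LYP/def2-SVP//B3LYP-D3(BJ)/def2-SVP in the gas phase. At B3LYP-D3(BJ)/def2-SVP, in electronic energy, the D3(BJ) dispersion term lowers the barrier, counted from the reactant at its lowest located minimum, by 1.2 kcal/mol.

Next we put the dispersion term back and change the basis set alone. The saddle point now carries a 23.6 kcal/mol barrier above the reactant at its lowest located minimum, in electronic energy at B3LYP-D3(BJ)/def2-TZVP//B3LYP-D3(BJ)/def2-SVP in the gas phase. Across the whole step we find a reaction energy of -18.8 kcal/mol between the reactant and the product, each at its lowest located minimum, in electronic energy at B3LYP-D3(BJ)/def2-TZVP//B3LYP-D3(BJ)/def2-SVP in the gas phase. With B3LYP-D3(BJ)/def2-SVP as the reference, B3LYP-D3(BJ)/def2-TZVP//B3LYP-D3(BJ)/def2-SVP gives a barrier, counted from the reactant at its lowest located minimum, that is 1.2 kcal/mol lower, in electronic energy in the gas phase.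

Two other functionals remain on our list, both with that second basis set. The one we take up now yields a 31.6 kcal/mol barrier above the reactant at its lowest located minimum, in electronic energy at ωB97X-D/def2-TZVP//B3LYP-D3(BJ)/def2-SVP in the gas phase. Its entry for the whole step is a reaction energy of -20.2 kcal/mol between the reactant and the product, each at its lowest located minimum, in electronic energy at ωB97X-D/def2-TZVP//B3LYP-D3(BJ)/def2-SVP in the gas phase. With B3LYP-D3(BJ)/def2-SVP as the reference, ωB97X-D/def2-TZVP//B3LYP-D3(BJ)/def2-SVP gives a barrier, counted from the reactant at its lowest located minimum, that is 6.8 kcal/mol higher, in electronic energy in the gas phase.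

The last entry on the board has a 32.6 kcal/mol barrier above the reactant at its lowest located minimum, in electronic energy at ωB97M-V/def2-TZVP//B3LYP-D3(BJ)/def2-SVP in the gas phase. Beside it we write a reaction energy of -18.2 kcal/mol between the reactant and the product, each at its lowest located minimum, in electronic energy at ωB97M-V/def2-TZVP//B3LYP-D3(BJ)/def2-SVP in the gas phase. With B3LYP-D3(BJ)/def2-SVP as the reference, ωB97M-V/def2-TZVP//B3LYP-D3(BJ)/def2-SVP gives a barrier, counted from the reactant at its lowest located minimum, that is 7.8 kcal/mol higher, in electronic energy in the gas phase.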